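`C[Si](C)(C)O[C:6](=[CH2:5])[N-:4][N+:8]#[C:1]C`

In the reaction as drawn, a trimethylsilyloxy group stands on C6 and a methyl group on C1: `C[Si](C)(C)O[C:6](=[CH2:5])[N-:4][N+:8]#[C:1]C>>C[Si](C)(C)O[C:6]1=[N:4][N:8]=[C:1](C)[CH2:5]1`. As drawn, from left to right, this step is a 1,5-electrocyclisation of an N-vinyl nitrile imine. The reactant is an open chain. C5 is a methylene carbon, doubly bonded to C6. C6 is singly bonded to N4, which bears a formal negative charge. N4 is joined to N8, which bears a formal positive charge, and N8 is triply bonded to C1. The product is a neutral five-membered ring with two adjacent nitrogen atoms and no formal charges. C1-C5 is the one new bond, and it joins the two ends of the chain. No bond is lost outright. C6-C5 drops to a single bond, and C5 is now the ring's methylene carbon, flanked by C1 and C6. N4-C6 rises to a double bond. C1-N8, triple in the reactant, is double in the product. At the new bond, C1 carries the methyl group and is doubly bonded to N8, while C5 carries two hydrogen atoms. By reaction energy is meant the difference between the reactant and the product, each at its lowest located minimum; one set of geometries, optimised at B3LYP-D3(BJ)/def2-SVP, serves both levels; all energies are electronic energies in the gas phase. This step's reaction energy is -48.7 kcal/mol at M06-2X/def2-TZVP and -54.1 kcal/mol at ωB97M-V/def2-TZVP, a shift of -5.4 kcal/mol. For this class (133 counted steps), the median shift is -5.8 kcal/mol and eight of ten fall between -6.5 kcal/mol and -5.1 kcal/mol; this step is among those counted and lies inside that span. For a further step of this class, the class's rule gives that step's reaction energy at ωB97M-V/def2-TZVP as the one at M06-2X/def2-TZVP less 5.8 kcal/mol, usually to within 0.7 kcal/mol, as far as that span reaches from the median; what the margin covers is the shift's spread among the counted steps, not the error of either level. On this step: -48.7 kcal/mol less 5.8 kcal/mol gives -54.5 kcal/mol; the value computed at ωB97M-V/def2-TZVP is -54.1 kcal/mol, 0.4 kcal/mol away, inside the margin.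

How often such an estimate holds was counted on some computed cases of the class; for further cases it may hold less often.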